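`C[C:7]#[N+:9][CH-:5]/[C:6](C)=[N:1]/c1ccc([N+](=O)[O-])cc1`

The bond to be made is C7-N1, and no bond has to be broken in `C[C:7]#[N+:9][CH-:5]/[C:6](C)=[N:1]/c1ccc([N+](=O)[O-])cc1>>C[c:7]1[n:9][cH:5][c:6](C)[n:1]1-c1ccc([N+](=O)[O-])cc1`. As drawn, from left to right, this step is a ring closure of a C-imidoyl nitrile ylide to an imidazole. Set against each other, the two drawings show further changes in bond multiplicity along the chain of atoms that closes. C7-N9, drawn triple in the reactant, drops to a double bond; C5-C6 rises to a double bond; C6-N1 drops to a single bond. On the left C5 carries a formal negative charge and N9 a formal positive charge, and on the right neither atom carries one. One methyl group stands on C7, the other on C6, and the nitrophenyl group is on N1 on both sides. The drawn product has a five-membered ring.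

Two questions are open. How high is the saddle point between these two structures, counted from the reactant? And how far does that figure move when another kind of energy or another level is quoted for one and the same saddle point?

Unless something else is named, an energy here is an electronic energy at ωB97M-V/def2-TZVP on geometries from B3LYP-D3(BJ)/def2-SVP in the gas phase, and a barrier is counted from the minimum at the reactant end of the path. With that convention in place, the closure has a 0.8 kcal/mol barrier in electronic energy above the minimum at the reactant end of the path at ωB97M-V/def2-TZVP//B3LYP-D3(BJ)/def2-SVP in the gas phase. This bare electronic figure is the starting point for the other kinds of energy. Zero-point energy enters next, and the closure shows a 0.6 kcal/mol barrier in electronic energy with zero-point energy above the minimum at the reactant end of the path at ωB97M-V/def2-TZVP//B3LYP-D3(BJ)/def2-SVP in the gas phase. Passing on to enthalpy, the same saddle point has a 0.1 kcal/mol barrier in enthalpy above the minimum at the reactant end of the path at ωB97M-V/def2-TZVP//B3LYP-D3(BJ)/def2-SVP in the gas phase. Free energy comes after that, and the step has a 1.8 kcal/mol barrier in free energy (harmonic, 1 atm) above the minimum at the reactant end of the path at ωB97M-V/def2-TZVP//B3LYP-D3(BJ)/def2-SVP in the gas phase.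

In the treatment of low modes after Grimme, each vibration's entropy lies between that of a harmonic oscillator and that of a free rotor, the softer the vibration, the closer to the rotor, while zero-point energy and enthalpy stay harmonic. Under that treatment the saddle point has a 1.3 kcal/mol barrier in free energy (low modes after Grimme, 1 atm) above the minimum at the reactant end of the path at ωB97M-V/def2-TZVP//B3LYP-D3(BJ)/def2-SVP in the gas phase. The standard state is the last thing to vary among the kinds of energy. With harmonic vibrations the step then has a 1.8 kcal/mol barrier in free energy (harmonic, 1 M) above the minimum at the reactant end of the path at ωB97M-V/def2-TZVP//B3LYP-D3(BJ)/def2-SVP in the gas phase. With the low modes treated after Grimme it has a 1.3 kcal/mol barrier in free energy (low modes after Grimme, 1 M) above the minimum at the reactant end of the path at ωB97M-V/def2-TZVP//B3LYP-D3(BJ)/def2-SVP in the gas phase.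

What do other levels make of the same structures? The barrier in electronic energy above the minimum at the reactant end of the path in the gas phase, always with the saddle point and the minima on both sides as optimised at B3LYP-D3(BJ)/def2-SVP, comes to 1.2 kcal/mol at B3LYP-D3(BJ)/def2-SVP, 2.3 kcal/mol at B3LYP/6-31G(d), 1.9 kcal/mol at M06-2X/def2-TZVP, 1.1 kcal/mol at PBE0-D3(BJ)/def2-SVP and 0.8 kcal/mol at ωB97M-V/def2-TZVP. Two of these can be set directly against the level that supplied the geometries. Set against B3LYP-D3(BJ)/def2-SVP, M06-2X/def2-TZVP//B3LYP-D3(BJ)/def2-SVP moves the barrier, counted from the minimum at the reactant end of the path, by 0.6 kcal/mol, which counts as about the same, both in electronic energy in the gas phase. In the same comparison, set against B3LYP-D3(BJ)/def2-SVP, PBE0-D3(BJ)/def2-SVP//B3LYP-D3(BJ)/def2-SVP moves the barrier, counted from the minimum at the reactant end of the path, by 0.1 kcal/mol, which counts as about the same, both in electronic energy in the gas phase.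

The path ends at the imidazole `Cc1cnc(C)n1-c1ccc([N+](=O)[O-])cc1`. The closure shows a reaction energy in electronic energy between the minima at the two ends of the path at B3LYP-D3(BJ)/def2-SVP in the gas phase that comes to -52.8 kcal/mol. The closure has a reaction energy in electronic energy between the minima at the two ends of the path at ωB97M-V/def2-TZVP//B3LYP-D3(BJ)/def2-SVP in the gas phase that comes to -60.6 kcal/mol.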